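For the step `C[C:2](C)=[O+:4][O-:3].Fc1cc(F)cc(C[SH:6])c1>>C[C:2](C)([O:4][OH:3])[S:6]Cc1cc(F)cc(F)c1`, which bonds change, what does the transition state look like, how high is the barrier and where does the step end?

C2-S6 and O3-H6 have to form, S6-H6 has to break, and C2-O4 drops to a single bond. As drawn, from left to right, this step is an addition of the S-H bond of a single thiol molecule across a carbonyl oxide, computed in the gas phase. Partner A is `C[C:2](C)=[O+:4][O-:3]`, which bears C2, O3 and O4, and partner B is `Fc1cc(F)cc(C[SH:6])c1`, which bears S6 and H6. In partner A, C2 carries two methyl groups and a double bond to O4; O4 bears the formal positive charge and O3, the terminal oxygen, the formal negative one. In partner B, S6 carries H6 and a methylene group, and that methylene group stands on a benzene ring with two fluorine atoms. H6 has to pass from S6 to O3, and S6 has to attach to C2. Three questions follow: how far has each of these bonds come at the saddle point, do the two bonds to H6 change in concert, and which partner gives up charge?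

The saddle point has C2-S6 at 2.77 Å and O3-H6 at 1.38 Å and S6-H6 at 1.53 Å at the transition state. Charges are IAO charges and bond orders are Wiberg bond orders in the IAO basis, at B3LYP-D3(BJ)/def2-SVP. In those terms the same structure has C2-S6 with a bond order of 0.21 at the transition state, O3-H6 with a bond order of 0.32 and S6-H6 with a bond order of 0.64. For the bond to O4 it has C2-O4 with a bond order of 1.40. On average the three forming and breaking bonds stand at 28% of their change in bond order, and the saddle point is early. For the two bonds to H6, along the path O3-H6 and S6-H6 change together, and O3-H6 and S6-H6 are about equally far along at the transition state. The path has a single stage.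

What motion carries the system across? The saddle point has a single imaginary frequency of 639i cm-1, and O3-H6 makes up 60% of the stretching of the three forming and breaking bonds in the imaginary mode. In the same mode, S6-H6 makes up 38% of the stretching of the three forming and breaking bonds in the imaginary mode, and C2-S6 makes up 1% of the stretching of the three forming and breaking bonds in the imaginary mode.

Which way does charge go between the partners? Partner A has given up 0.08 e of charge at the transition state, and partner B has taken up 0.08 e of charge at the transition state. Within partner B the calculation sets S6 with a charge of -0.11 e at the reactant end of the path beside S6 with a charge of -0.19 e at the transition state.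

The setting, unless another is named: electronic energy, ωB97X-D/def2-TZVP//B3LYP-D3(BJ)/def2-SVP, the gas phase, with a barrier measured from the separated molecules. What does the geometry of the saddle point cost each partner? The calculation finds 9.3 kcal/mol of electronic energy to distort partner A into its transition-state shape at B3LYP-D3(BJ)/def2-SVP in the gas phase. Next comes 8.0 kcal/mol of electronic energy to distort partner B into its transition-state shape at B3LYP-D3(BJ)/def2-SVP in the gas phase. Against these costs stands an electronic interaction energy of -27.9 kcal/mol between the two distorted partners at the transition state at B3LYP-D3(BJ)/def2-SVP in the gas phase.

How high is the barrier? The calculation arrives at a barrier that comes to -2.9 kcal/mol above the separated molecules, in electronic energy at ωB97X-D/def2-TZVP//B3LYP-D3(BJ)/def2-SVP in the gas phase. Beside it stands a barrier that comes to 7.4 kcal/mol above the complex of the two partners, in electronic energy at ωB97X-D/def2-TZVP//B3LYP-D3(BJ)/def2-SVP in the gas phase. The separated molecules first bind to a complex that lies 10.3 kcal/mol below them; the saddle point lies above that complex and below the separated molecules: hence the minus sign.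

Where does the step end? Its product `C[C:2](C)([O:4][OH:3])[S:6]Cc1cc(F)cc(F)c1` has a C2-S6 distance of 1.88 Å at the product end of the path and an O3-H6 distance of 0.98 Å. The step ends with a -39.1 kcal/mol reaction energy between the separate, relaxed molecules of the two sides, in electronic energy at ωB97X-D/def2-TZVP//B3LYP-D3(BJ)/def2-SVP in the gas phase.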